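`N/[CH:3]=[C:2](N)\[N:8]=[N:9]/[H]`

The ring of the reacting atoms at the saddle point has five members, C3, C2, N8, N9 and H9, in the step `N/[CH:3]=[C:2](N)\[N:8]=[N:9]/[H]>>N[CH2:3][C:2](N)=[N+:8]=[N-:9]`.

Reading the left side: C2 and C3 share a double bond, each of them carries an amino group, C2 also carries the two-nitrogen chain through N8, and H9 is bonded to the end of that chain, N9. Reading the right side: the former H9 is bonded to C3, and the chain now ends in N9 with a formal minus charge, beside N8 with a formal plus charge. The left side has no formal charges. So C3-H9 forms and N9-H9 breaks in the same step: one hydrogen crosses from nitrogen to carbon. C2-C3 drops to a single bond, and C2-N8 rises to a double bond. Both amino groups stay on the carbons that held them.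

The saddle point and the minima on both sides were optimised at B3LYP-D3(BJ)/def2-SVP, in gas phase. Every other level in these notes is a single point on those geometries. So the open questions are about energies alone. What is the shift in the barrier at B3LYP/def2-SVP? What is it at M06-2X/def2-TZVP, and what at ωB97M-V/def2-TZVP? How high is the barrier at each of them, and what is the reaction energy?

The level is B3LYP-D3(BJ)/def2-SVP in the gas phase and the energies are given in electronic energy, unless something else is named; a barrier is counted from the minimum at the reactant end of the path.

Shifts go first, in a fixed order of levels, and the barriers come only once all of them are down. Take the dispersion term on its own: at B3LYP-D3(BJ)/def2-SVP, in electronic energy, the D3(BJ) dispersion term moves the barrier, counted from the minimum at the reactant end of the path, by 0.1 kcal/mol, which counts as about the same. Now for the next level: in electronic energy in the gas phase, the change from B3LYP-D3(BJ)/def2-SVP to M06-2X/def2-TZVP//B3LYP-D3(BJ)/def2-SVP raises the barrier, counted from the minimum at the reactant end of the path, by 5.6 kcal/mol. And for the remaining level, in electronic energy in the gas phase, the change from B3LYP-D3(BJ)/def2-SVP to ωB97M-V/def2-TZVP//B3LYP-D3(BJ)/def2-SVP raises the barrier, counted from the minimum at the reactant end of the path, by 3.6 kcal/mol.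

Now the barriers themselves, for the hydrogen crossing from N9 to C3, in the same order of levels. Start with a barrier in electronic energy above the minimum at the reactant end of the path at B3LYP-D3(BJ)/def2-SVP in the gas phase that comes to 40.2 kcal/mol. Beside it goes a barrier in electronic energy above the minimum at the reactant end of the path at B3LYP/def2-SVP//B3LYP-D3(BJ)/def2-SVP in the gas phase that comes to 40.2 kcal/mol. Then comes a barrier in electronic energy above the minimum at the reactant end of the path at M06-2X/def2-TZVP//B3LYP-D3(BJ)/def2-SVP in the gas phase that comes to 45.8 kcal/mol. The calculation closes the set with a barrier in electronic energy above the minimum at the reactant end of the path at ωB97M-V/def2-TZVP//B3LYP-D3(BJ)/def2-SVP in the gas phase that comes to 43.9 kcal/mol.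

Last, the two ends of the path, with the hydrogen on nitrogen at one end and on carbon at the other. The optimised minima give a -2.6 kcal/mol reaction energy in electronic energy between the minima at the two ends of the path at B3LYP-D3(BJ)/def2-SVP in the gas phase. Next to that I note a -3.1 kcal/mol reaction energy in electronic energy between the minima at the two ends of the path at B3LYP/def2-SVP//B3LYP-D3(BJ)/def2-SVP in the gas phase. Then there is a -2.3 kcal/mol reaction energy in electronic energy between the minima at the two ends of the path at M06-2X/def2-TZVP//B3LYP-D3(BJ)/def2-SVP in the gas phase. The final entry is a -0.8 kcal/mol reaction energy in electronic energy between the minima at the two ends of the path at ωB97M-V/def2-TZVP//B3LYP-D3(BJ)/def2-SVP in the gas phase.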